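Two bonds have to be made in `CC(C)/[CH:5]=[S+:3]/[O-:4].Brc1ccc([CH:9]=[CH2:1])cc1>>CC(C)[C@@H:5]1[S:3][O:4][CH2:1][C@H:9]1c1ccc(Br)cc1`: C5-C9 and O4-C1. C5 is the carbon that carries the isopropyl group, and C9 is the alkene carbon that carries the bromine-bearing aryl ring. O4 is the oxygen on S3, and C1 is the methylene end of the alkene. C5-S3 drops to a single bond, and C9-C1 drops to a single bond. The new ring holds five atoms: C5, S3, O4, C1 and C9. As drawn, from left to right, this step is a 1,3-dipolar cycloaddition of a sulfine (a thiocarbonyl oxide) to an alkene.

How high is the barrier of this step, and what does that word stand for here? The path runs over an exo saddle point. Two questions stay open: which kind of energy is quoted, and from where is it counted? Energies are given in electronic energy at ωB97M-V/def2-TZVP//B3LYP-D3(BJ)/def2-SVP in the gas phase, unless something else is named, and a barrier is counted from the separated molecules. This saddle point has a barrier in electronic energy above the separated molecules at ωB97M-V/def2-TZVP//B3LYP-D3(BJ)/def2-SVP in the gas phase that comes to 18.8 kcal/mol.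

What happens on the way from the bare electronic energy to the other kinds? Zero-point energy is the vibrational energy that a molecule keeps even in its lowest state. Next comes a barrier in electronic energy with zero-point energy above the separated molecules at ωB97M-V/def2-TZVP//B3LYP-D3(BJ)/def2-SVP in the gas phase that comes to 20.3 kcal/mol. Where does enthalpy place the same point? It stands at a barrier in enthalpy above the separated molecules at ωB97M-V/def2-TZVP//B3LYP-D3(BJ)/def2-SVP in the gas phase that comes to 19.7 kcal/mol. And free energy? The harmonic treatment brings a barrier in free energy (harmonic, 1 atm) above the separated molecules at ωB97M-V/def2-TZVP//B3LYP-D3(BJ)/def2-SVP in the gas phase that comes to 33.7 kcal/mol. What does the treatment of the low modes do? Grimme's treatment brings a barrier in free energy (low modes after Grimme, 1 atm) above the separated molecules at ωB97M-V/def2-TZVP//B3LYP-D3(BJ)/def2-SVP in the gas phase that comes to 34.8 kcal/mol. The standard state is the last thing to vary on this road. For the two treatments in turn, the calculation has a barrier in free energy (harmonic, 1 M) above the separated molecules at ωB97M-V/def2-TZVP//B3LYP-D3(BJ)/def2-SVP in the gas phase that comes to 31.8 kcal/mol and a barrier in free energy (low modes after Grimme, 1 M) above the separated molecules at ωB97M-V/def2-TZVP//B3LYP-D3(BJ)/def2-SVP in the gas phase that comes to 32.9 kcal/mol.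

From where is the climb counted? Up to here the zero has been the two molecules apart from each other. The two partners also form a complex at the reactant end of the path, and that minimum is a zero as well. Seen from that complex, the saddle point has a barrier in electronic energy above the complex of the two partners at ωB97M-V/def2-TZVP//B3LYP-D3(BJ)/def2-SVP in the gas phase that comes to 26.9 kcal/mol. The low-mode treatment brings a barrier in free energy (low modes after Grimme, 1 atm) above the complex of the two partners at ωB97M-V/def2-TZVP//B3LYP-D3(BJ)/def2-SVP in the gas phase that comes to 28.7 kcal/mol. How far apart do the two zeros lie? Counted from the complex of the two partners the barrier in electronic energy at B3LYP-D3(BJ)/def2-SVP in the gas phase is 11.6 kcal/mol higher than counted from the separated molecules. The depth of the complex is no sharp number here: in a double-zeta basis close partners borrow each other's basis functions, and that lowers both the complex and the transition state by a few kcal/mol against the separated molecules.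

Where does the step lead? Its end is `CC(C)[C@@H:5]1[S:3][O:4][CH2:1][C@H:9]1c1ccc(Br)cc1`, a ring of five atoms with C5 bonded to C9 and O4 bonded to C1. The calculation has a reaction energy in electronic energy between the minima at the two ends of the path at B3LYP-D3(BJ)/def2-SVP in the gas phase that comes to -30.6 kcal/mol. The step ends with a reaction energy in electronic energy between the minima at the two ends of the path at ωB97M-V/def2-TZVP//B3LYP-D3(BJ)/def2-SVP in the gas phase that comes to -25.7 kcal/mol.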